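`C[c:7]1[n:10][cH:1][cH:4][n:9][n:11]1.C[C:2](C)=[CH2:6]>>C[C@:7]12[N:10]=[CH:1][C@H:4]([N:9]=[N:11]1)[CH2:6][C:2]2(C)C`

`C[c:7]1[n:10][cH:1][cH:4][n:9][n:11]1.COC[C:2](C)=[CH2:6]>>COC[C@:2]1(C)[C@@:7]2(C)[N:10]=[CH:1][C@H:4]([N:9]=[N:11]2)[CH2:6]1`

Taken from left to right as drawn, each of the two reactions is a Diels-Alder reaction of an azine with an alkene or allene.

The methyl member and the methoxymethyl member have the same azine on the left-hand side, `C[c:7]1[n:10][cH:1][cH:4][n:9][n:11]1`, a six-membered ring of three nitrogen and three carbon atoms with one methyl group. In ring order its atoms are C7, N10, C1, C4, N9 and N11, and the methyl group stands on C7. Beside it on the left-hand side of each member stands an alkene with a C2-C6 double bond, in which C6 is a methylene end and C2 carries one methyl group and the group that varies. The right-hand side of each member is a bridged bicyclic molecule with C7 and C4 as bridgeheads. Two new bonds form, C7-C2 and C4-C6, and C2-C6 drops to a single bond. In the former ring, N11-N9 and N10-C1 rise to double bonds, while C7-N11, C7-N10, N9-C4 and C1-C4 drop to single bonds. The one group changed stands on C2: a methyl group in the methyl member, a methoxymethyl group in the methoxymethyl member. On both sides it sits directly on C2, an atom whose bonds change. In the methoxymethyl group, a methylene carbon is bonded to C2, and the oxygen lies two bonds from C2.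

One definition serves both members: right-hand side less left-hand side, taken between the separate, relaxed molecules of the two sides; the reaction energies compared are electronic ones, from the single level B3LYP-D3(BJ)/def2-SVP; lower means further towards the negative; at 1.0 kcal/mol or less apart, two reaction energies are too close to call; the four numbers rest on the structures optimised in the gas phase.

For the reaction energy in the gas phase the calculation returns -11.2 kcal/mol for the methyl member and -12.7 kcal/mol for the methoxymethyl member, so that the methoxymethyl member lies 1.5 kcal/mol lower.

In a conductor-like polarizable continuum model of acetonitrile the methyl member shows a reaction energy of -10.0 kcal/mol, the methoxymethyl member one of -11.0 kcal/mol; neither is named as the lower, since 1.0 kcal/mol is too close to call.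

The difference, the methoxymethyl member's reaction energy less the methyl member's, is what a formal exchange would cost or give: the methoxymethyl member's reaction forwards together with the methyl member's backwards.

The step from the gas phase to the conductor-like model of acetonitrile changes the reaction energy of the methyl member by +1.2 kcal/mol and that of the methoxymethyl member by +1.7 kcal/mol; the difference was -1.5 kcal/mol and becomes -1.0 kcal/mol: a change of 0.5 kcal/mol.

Within the class (319 counted pairs from 277 reactions), the median shift of a reaction energy is 1.5 kcal/mol in size, the median change of a difference 0.7 kcal/mol; eight in ten differences change by 1.3 kcal/mol or less; a lower member can be named in the gas phase in 233 pairs: in the conductor-like model of acetonitrile the same member is lower in 207, the other in none, and the call is too close in 26; the pairs counted for the class include this pair.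

Given a further pair from this class, estimate the difference in the conductor-like model of acetonitrile by the one in the gas phase; eight times out of ten the two lie within 1.3 kcal/mol; of the 233 ranked pairs the ranking survives in 207; a difference changes by 0.7 kcal/mol in the median, a reaction energy on its own shifts by 1.5 kcal/mol: at least twice as much; the 1.3 kcal/mol reflects how the differences scatter, not how accurate the continuum model is.

For this pair the rule is off by 0.5 kcal/mol, a miss within the 1.3 kcal/mol that covers eight pairs in ten; and a ranking is possible in the gas phase (the methoxymethyl member lower) but not in the conductor-like model of acetonitrile.

How often such an estimate holds was counted on some computed cases of the class; for further cases it may hold less often.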